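In `[CH3:3][CH3:9].N[C:1](=O)[O:6]O>>[CH2:3]=[CH2:9].O[OH:6].N[CH:1]=O`, C3 and C9 carry only hydrogens and each other, with no group beside them. C1 carries an amino group and a carbonyl oxygen, and it is tied to the peroxide oxygen O6, whose other neighbour is a hydroxyl oxygen. Partner A is `[CH3:3][CH3:9]`, which bears C3, H3, H9 and C9, and partner B is `N[C:1](=O)[O:6]O`, which bears C1 and O6.

Which bonds have to change? C3-H3 breaks and H3-C1 forms. C9-H9 breaks and H9-O6 forms. C1-O6 breaks as well. That makes two bonds that form and three that break, while C9-C3 rises to a double bond. The reacting atoms C1, H3, C3, C9, H9 and O6 make up a ring of six atoms at the transition state. Throughout, the charges are IAO charges and the bond orders are of Wiberg's kind, in the IAO basis, at B3LYP-D3(BJ)/def2-SVP.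

What should this cost, and how should the ring look? From the structures one would expect the amino group on C1 to make C1 a poorer hydride acceptor and to raise the barrier. The forecaster reasoned that two strong alkyl carbon-hydrogen bonds would be given up in a tight ring, and it reasoned that the new bonds would repay them only in part. The forecaster reasoned that C1-O6 would have to stretch to let C1 pyramidalize and take up H3. It reasoned that H9-O6 would stay short of its final bond order at the saddle point. The forecaster concluded that C1-O6 would be the more advanced of the two.

How long are the reacting bonds at the saddle point? The optimised structure has lengths of 1.23 Å for H3-C1 and 1.40 Å for H9-O6 and 1.47 Å for C3-H3 and 1.25 Å for C9-H9 and 1.95 Å for C1-O6 at the transition state. The forecast of 2.00 Å for C1-O6 came out 0.05 Å too long, which counts as a hit. On the forming hydroxyl side, the forecast of 1.28 Å for H9-O6 came out 0.12 Å too short. Turning to C3 and C9, C9-H9 at the transition state, 1.25 Å, is shorter than C3-H3, 1.47 Å.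

How far has each reacting bond come at this point? C1-O6 has covered 64% of the way to its product bond order at the transition state, and H9-O6 has covered 38% of the way to its product bond order. The blind forecast that C1-O6 would be further along than H9-O6 at the transition state holds: at the transition state, C1-O6 is further along than H9-O6. For the two bonds that leave partner A, C3-H3 has covered 66% of the way to its product bond order at the transition state, and C9-H9 has covered 42% of the way to its product bond order. The two carbons of partner A show C9-C3 with a bond order of 1.31. On average the several forming and breaking bonds stand at 55% of their change in bond order, and the saddle point is central. In the calculation, the path runs in one stage.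

Which partner gives electrons? Partner A has given up 0.33 e of charge at the transition state, and partner B has taken up 0.33 e of charge at the transition state.

How high is the climb to this saddle point? The level is ωB97M-V/def2-TZVP//B3LYP-D3(BJ)/def2-SVP in the gas phase and the energies are given in electronic energy, unless something else is named; a barrier is counted from the separated molecules. The calculation arrives at a barrier in electronic energy above the separated molecules at ωB97M-V/def2-TZVP//B3LYP-D3(BJ)/def2-SVP in the gas phase that comes to 99.3 kcal/mol. The blind forecast of 60.0 kcal/mol for the barrier in electronic energy above the separated molecules at ωB97M-V/def2-TZVP//B3LYP-D3(BJ)/def2-SVP in the gas phase came out 39.3 kcal/mol too low.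

What does it cost to bend each partner into this shape, and what comes back from their contact? The 52.1 kcal/mol of electronic energy to distort partner A, the 68.0 kcal/mol of electronic energy to distort partner B and the electronic interaction energy of -34.7 kcal/mol between them add up to the barrier of 85.4 kcal/mol in electronic energy above the separated molecules at B3LYP-D3(BJ)/def2-SVP in the gas phase.

Where does the step end? The step closes with a reaction energy in electronic energy between the separate, relaxed molecules of the two sides at ωB97M-V/def2-TZVP//B3LYP-D3(BJ)/def2-SVP in the gas phase that comes to 42.6 kcal/mol.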